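`CC(=O)[C:4](C)=[N+:9]=[N-:6].COC(=O)C[C:8]#[C:5]C`

You have two new bonds to make in this step, C4-C8 and N6-C5, and here is the reaction as drawn, with the reacting atoms labelled: `CC(=O)[C:4](C)=[N+:9]=[N-:6].COC(=O)C[C:8]#[C:5]C>>COC(=O)C[C:8]1=[C:5](C)[N:6]=[N:9][C@:4]1(C)C(C)=O`. As drawn, from left to right, this step is a 1,3-dipolar cycloaddition of a diazo compound to an alkyne.

Let us read the structures atom by atom. In the left partner, `CC(=O)[C:4](C)=[N+:9]=[N-:6]`, C4 carries a methyl group and an acetyl group and is double-bonded to N9. As drawn, N9 bears the positive charge, and N6, at the end of the chain, bears the negative charge. In the right partner, `C[C:5]#[C:8]CC(=O)OC`, C8 and C5 are joined by a triple bond. C5 carries a methyl group, and C8 carries a methylene group that leads on to the methyl ester.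

Now count round the product, `COC(=O)C[C:8]1=[C:5](C)[N:6]=[N:9][C@:4]1(C)C(C)=O`. C4, C8, C5, N6 and N9 make a ring of five atoms, so the two new bonds close a ring. One pair of atoms to watch is C4 and C8, where the carbon bearing the acetyl group meets the carbon bearing the ester side chain. The other pair is N6 and C5, where the end nitrogen meets the carbon bearing the methyl group. What else changes in the drawing? C4-N9 drops to a single bond, and C8-C5 drops to a double bond. C4 ends up with four single bonds, to its methyl group, its acetyl group, C8 and N9.

Three things are open for you to follow: the height of the barrier, the place of the transition state, and how far the forming bonds have come there. We will walk the path from the reactant end, and for that you need two conventions. Here the level is B3LYP-D3(BJ)/def2-SVP in the gas phase, energies are told in electronic energy and a barrier is measured from the complex of the two partners, save where something else is named. The charges are IAO charges and the bond orders are of Wiberg's kind, in the IAO basis.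

Keep your eye on C4 and C8, and on N6 and C5. Once 25% of the stretch of the path in which the bonds change lies behind, the electronic energy at B3LYP-D3(BJ)/def2-SVP in the gas phase has come to 22.4 kcal/mol above the complex of the two partners; C4-C8 measures 2.41 Å (bond order 0.18), N6-C5 measures 2.29 Å (0.20).

Where does the transition state lie? The transition state lies at 35% of the stretch of the path in which the bonds change.

How high does it stand? The calculation gives a barrier that comes to 23.6 kcal/mol above the complex of the two partners, in electronic energy at B3LYP-D3(BJ)/def2-SVP in the gas phase. Beside it stands a barrier that comes to 25.0 kcal/mol above the complex of the two partners, in electronic energy at ωB97M-V/def2-TZVP//B3LYP-D3(BJ)/def2-SVP in the gas phase.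

How far have the forming bonds come at that saddle point? At the transition state the two forming bonds stand, on average, at 28% of their change in bond order; under 40% counts as early and over 60% as late, so it is early; the per cent of the stretch measures something else, the place on the way. Along the path the bonds change in one stage.

Now look again at C4-C8 and N6-C5. Once 76% of the stretch of the path in which the bonds change lies behind, the electronic energy at B3LYP-D3(BJ)/def2-SVP in the gas phase has come to 3.6 kcal/mol below the complex of the two partners; C4-C8 measures 1.82 Å (bond order 0.80), N6-C5 measures 1.75 Å (0.81).

The path goes on beyond the point at 76% of that stretch: the energy there is still 33.8 kcal/mol above the minimum at the product end of the path. For the whole step the calculation finds a reaction energy that comes to -37.4 kcal/mol between the minima at the two ends of the path, in electronic energy at B3LYP-D3(BJ)/def2-SVP in the gas phase.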